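I start with the drawing. The reactant is `COC/[CH:5]=[CH:2]/[CH2:3][O:4][CH:6]=[CH2:1]`. C5 carries the methoxymethyl group and one hydrogen. C2 is its partner in a double bond drawn trans, and C2 carries C3. C3 is a methylene bonded to O4. O4 sits on C6, and C6 is double-bonded to the methylene end C1. C1 bears no substituent. That gives me a chain of six atoms: C1, C6, O4, C3, C2, C5. I commit to that reading.

Now the bonds. The chain ends, C1 and C5, must meet, and C1-C5 forms. O4-C3 breaks. C6-O4 rises to a double bond. C3-C2 rises to a double bond. C1-C6 drops to a single bond, and C2-C5 drops to a single bond. C6 ends as an aldehyde carbon, and C5 ends as a new stereocentre.

So where is the fork? Both paths change the same bonds, and on both the reacting atoms form a ring of six atoms at the transition state. They differ by name: one is the boat, the other the chair. The boat path delivers `[CH2:3]=[CH:2][C@@H:5]([CH2:1][CH:6]=[O:4])COC`. The chair path delivers `[CH2:3]=[CH:2][C@H:5]([CH2:1][CH:6]=[O:4])COC`. The two drawn products are mirror images, but the configuration drawn at C5 is arbitrary: the reactant is achiral, so each path gives both enantiomers.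

Which shape should carry the lower barrier? The forecaster pictured the methoxymethyl group pseudo-equatorial in the chair. The forecaster pictured the boat with its two ends eclipsed. The forecaster reasoned that the boat would bring the methoxymethyl group closer to the vinyl hydrogens. It thought that the overlap of the breaking and forming bonds would be less favourable there. The forecaster expected that the chair would have the lower barrier. It guessed a definite size for the gap between the two.

What follows is electronic energy at ωB97M-V/def2-TZVP on geometries from B3LYP-D3(BJ)/def2-SVP in the gas phase wherever nothing else is named, with each barrier counted from the reactant at its lowest located minimum. On the two barriers, the blind forecast that the chair path would have the lower barrier holds: the barrier in electronic energy above the reactant at its lowest located minimum at ωB97M-V/def2-TZVP//B3LYP-D3(BJ)/def2-SVP in the gas phase on the chair path, 33.6 kcal/mol, is lower than that on the boat path, 38.3 kcal/mol. The blind forecast of 5.5 kcal/mol for the gap by which the chair path would lie below the other, both barriers taken in electronic energy above the reactant at its lowest located minimum at ωB97M-V/def2-TZVP//B3LYP-D3(BJ)/def2-SVP in the gas phase, came out 0.8 kcal/mol too large, which counts as a hit.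

I settle the fork next. In the calculation, the chair path is favoured over the boat path, of the paths computed, and the barrier in electronic energy above the reactant at its lowest located minimum at ωB97M-V/def2-TZVP//B3LYP-D3(BJ)/def2-SVP in the gas phase of the boat path lies 4.7 kcal/mol above that of the chair path.

Now I look inside the two transition states. Bond orders are Wiberg bond orders in the IAO basis, at B3LYP-D3(BJ)/def2-SVP. I take the boat path now. It shows a synchronicity of 0.66 at the boat transition state. O4-C3 has covered 60% of the way to its product bond order at the boat transition state, and O4-C3 is further along than C1-C5 at the boat transition state.

I move to the chair path. It shows a synchronicity of 0.74 at the chair transition state. O4-C3 has covered 54% of the way to its product bond order at the chair transition state, and at the chair transition state, O4-C3 is further along than C1-C5.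

I set the two side by side, one question at a time. How even is the bond change? The synchronicity at the boat transition state, 0.66, is smaller than that at the chair transition state, 0.74. How far has the breaking bond gone? The share of its change in bond order that O4-C3 has made at the boat transition state, 60%, is larger than that at the chair transition state, 54%. What about the mean progress and the forming bond? Here the two paths are about the same in the mean share of their change in bond order that the two forming and breaking bonds have made and the share of its change in bond order that C1-C5 has made, all at the transition state. And where do the saddle points sit along their paths? Here the transition state is central in both paths.

I go on to the far side of each path, the product. There the reaction energy in electronic energy between the separate, relaxed molecules of the two sides at ωB97M-V/def2-TZVP//B3LYP-D3(BJ)/def2-SVP in the gas phase on the chair path, -17.3 kcal/mol, and that on the boat path, -17.3 kcal/mol, are about the same.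

One more pair of barriers remains for me to read. The barrier in electronic energy above the reactant at its lowest located minimum at B3LYP-D3(BJ)/def2-SVP in the gas phase on the boat path, 32.2 kcal/mol, is higher than that on the chair path, 28.6 kcal/mol.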